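`C[C:1]#[N+:8][CH-:7][C:2](C(F)(F)F)=[CH2:4]>>C[C:1]1=[N:8][CH:7]=[C:2](C(F)(F)F)[CH2:4]1`

`C[C:1]#[N+:8][CH-:7][C:2](Oc1ccccc1)=[CH2:4]>>C[C:1]1=[N:8][CH:7]=[C:2](Oc2ccccc2)[CH2:4]1`

One class holds both reactions shown: taken from left to right as drawn, either one is a 1,5-electrocyclisation of a C-vinyl nitrile ylide.

Same in both the trifluoromethyl member and the phenoxy member: the left-hand side is an open chain of C1, N8, C7, C2 and C4 with a methyl group on C1, and the right-hand side is a ring holding those same five atoms. On the left, C1 and N8 share a triple bond, N8 carries the formal plus charge, C7 carries the formal minus charge, and C2 and C4 share a double bond, with C4 as a methylene end. The right-hand side carries no formal charges. It is a five-membered ring of four carbons and one nitrogen. New on the right is C1-C4, the bond that closes the ring. No connection between two atoms is gone, but three drawn bonds differ: C1-N8 is double where the left has a triple bond, C2-C4 drops to a single bond, and C7-C2 rises to a double bond. The one group that is changed stands on C2: a trifluoromethyl group in the trifluoromethyl member, and a phenoxy group, bound through its oxygen, in the phenoxy member. On both sides it sits directly on C2, an atom whose bonds change, next to C4, which is an end of C1-C4.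

Lower means further towards the negative; at 1.0 kcal/mol or less apart, two reaction energies are too close to call; a reaction energy is, for both members, the difference between the reactant and the product, each at its lowest located minimum, left-hand side subtracted from right-hand side; the reaction energies compared are electronic ones, for the gas phase; the four numbers rest on the structures optimised at B3LYP-D3(BJ)/def2-SVP.

The trifluoromethyl member's reaction energy at B3LYP-D3(BJ)/def2-SVP amounts to -42.5 kcal/mol, the phenoxy member's to -38.9 kcal/mol, so that the trifluoromethyl member lies 3.6 kcal/mol lower.

The trifluoromethyl member has a reaction energy of -42.3 kcal/mol at B3LYP-D3(BJ)/def2-TZVP, the phenoxy member one of -37.5 kcal/mol; the difference comes to 4.8 kcal/mol, and the lower value belongs to the trifluoromethyl member.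

The difference, the phenoxy member's reaction energy less the trifluoromethyl member's, is what a formal exchange would cost or give: the phenoxy member's reaction forwards together with the trifluoromethyl member's backwards.

The shifts from B3LYP-D3(BJ)/def2-SVP to B3LYP-D3(BJ)/def2-TZVP are +0.2 kcal/mol (the trifluoromethyl member) and +1.4 kcal/mol (the phenoxy member): the difference goes from +3.6 kcal/mol to +4.8 kcal/mol, a change of 1.2 kcal/mol.

For this class the count runs over 112 pairs, which draw on 98 reactions: a pair's difference changes by a median of 0.3 kcal/mol, against 1.3 kcal/mol for a reaction energy alone, both as sizes; in eight pairs out of ten the change is 0.6 kcal/mol or less; of 81 pairs with a lower member at B3LYP-D3(BJ)/def2-SVP, that member is still the lower at B3LYP-D3(BJ)/def2-TZVP in 79, the other one in none, and the call is too close in 2; that count includes this pair.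

For one more pair from the class, the difference at B3LYP-D3(BJ)/def2-TZVP can be put equal to the one at B3LYP-D3(BJ)/def2-SVP, a rule that is off by 0.6 kcal/mol or less eight times out of ten; in 79 of the 81 ranked pairs the lower member stays the same; one reaction energy alone shifts by 1.3 kcal/mol in the median, at least double the 0.3 kcal/mol of a difference; the counts compare one setting with the other and give no verdict on either level.

The rule, applied to this pair, misses by 1.2 kcal/mol, outside the 0.6 kcal/mol allowed; and the trifluoromethyl member keeps the lower reaction energy from B3LYP-D3(BJ)/def2-SVP to B3LYP-D3(BJ)/def2-TZVP.

How often such an estimate holds was counted on some computed cases of the class; for further cases it may hold less often.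

B3LYP-D3(BJ)/def2-TZVP puts the reaction energies too high: on the same geometries ωB97M-V/def2-TZVP gives -52.3 kcal/mol for the trifluoromethyl member and -47.1 kcal/mol for the phenoxy member.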